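The question set: trace the step below from its reactant end along its path, and say where its transition state lies and how high its barrier is: `C[N@@H+:5](CC#N)[BH3-:9].O=[C:2]=[O:4]>>C[N:5](CC#N)[BH2:9].O=[CH:2][OH:4]`.

The step drawn here, read from left to right, is a transfer of two hydrogens from an amine borane to carbon dioxide.

At the reactant end stand two molecules. In `[BH3-:9][N@@H+:5](C)CC#N`, N5 carries a methyl group, a cyanomethyl group, H5 and B9, and has a formal positive charge. B9 carries N5, H9 and two other hydrogens, and has the formal negative charge. In `O=[C:2]=[O:4]`, C2 is double-bonded to O4 and to a second oxygen. Comparing the two sides of the reaction, two bonds must form, H5-O4 and H9-C2, and two must break, H5-N5 and B9-H9. H5 thus leaves N5 for O4, and H9 leaves B9 for C2. C2-O4 drops to a single bond. The products are drawn as `[BH2:9][N:5](C)CC#N`, where N5 and B9 have lost their formal charges, and `O=[CH:2][OH:4]`, where C2 carries the former H9 and keeps its double bond to the second oxygen, while O4 carries the former H5. The methyl and cyanomethyl groups on N5 appear unchanged on both sides.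

Two conventions are needed to follow the path. Here, unless something else is named, barriers are counted from the complex of the two partners and given in electronic energy, in the gas phase, at B3LYP-D3(BJ)/def2-SVP. Bond orders are Wiberg bond orders in the IAO basis.

On the climb, the atoms to look at are H5 and H9: at 26% of the stretch of the path in which the bonds change, the electronic energy at B3LYP-D3(BJ)/def2-SVP in the gas phase is 16.9 kcal/mol above the complex of the two partners, with H5-O4 at 1.54 Å (bond order 0.14), H9-C2 at 1.68 Å (0.16), H5-N5 at 1.04 Å (0.74), B9-H9 at 1.25 Å (0.79).

Where does the transition state lie? The transition state lies at 49% of the stretch of the path in which the bonds change.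

How high is the barrier? The calculation gives a 25.6 kcal/mol barrier above the complex of the two partners, in electronic energy at B3LYP-D3(BJ)/def2-SVP in the gas phase. Beside it stands a 31.6 kcal/mol barrier above the complex of the two partners, in electronic energy at ωB97M-V/def2-TZVP//B3LYP-D3(BJ)/def2-SVP in the gas phase.

Does the transition state count as early, central or late in its bonds? At the transition state the four forming and breaking bonds stand, on average, at 56% of their change in bond order; under 40% counts as early and over 60% as late, so it is central; the per cent of the stretch measures something else, the place on the way.

H9 is the atom shared by two of the changing bonds. At the transition state, B9-H9 and H9-C2 are about equally far along. The path has a single stage.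

Past the transition state, H5 and H9 are again the atoms to look at: at 74% of the stretch of the path in which the bonds change, the electronic energy at B3LYP-D3(BJ)/def2-SVP in the gas phase is 17.3 kcal/mol above the complex of the two partners, with H5-O4 at 0.99 Å (bond order 0.74), H9-C2 at 1.13 Å (0.78), H5-N5 at 1.72 Å (0.11), B9-H9 at 1.72 Å (0.13).

The path goes on beyond the point at 74% of that stretch: the energy there is still 17.2 kcal/mol above the minimum at the product end of the path. The path as a whole comes out with a 0.1 kcal/mol reaction energy between the minima at the two ends of the path, in electronic energy at B3LYP-D3(BJ)/def2-SVP in the gas phase.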